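In `COC(=O)[N:1]=[N+:8]=[N-:2].C1CC([CH:7]=[CH2:4])C1>>COC(=O)[N:1]1[N:8]=[N:2][C@H:7](C2CCC2)[CH2:4]1`, a methoxycarbonyl group sits on N1, one end of the azide chain N1, N8, N2, and a cyclobutyl group sits on C7 of the alkene. The azide is methyl azidoformate: the carbonyl carbon of its ester group is bonded to N1 and carries the methoxy group. N8, in the middle of the chain, has the formal positive charge, and N2, the other end, has the formal negative charge and bears no substituent. The alkene is vinylcyclobutane. Its cyclobutyl group is a ring of four carbon atoms. C4 is a methylene end with two hydrogens, and C7 bears one hydrogen and the cyclobutyl group. The azide adds across the alkene: N1-C4 forms between the acylated nitrogen and the methylene end, and N2-C7 forms between the unsubstituted nitrogen and the substituted carbon. N1-N8 drops to a single bond, and C4-C7 drops to a single bond. The product contains a new ring of five atoms, in which N1 now bears C4 and N2 now bears C7.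

33 reactions that we have computed ourselves make up a card (a summary in numbers, counted over reactions of one class) of this reaction's class: each is, as drawn, a 1,3-dipolar cycloaddition of an azide to an alkene; all of them pair an azide with a monosubstituted alkene; for each the path counted is the one that bonds the substituted carbon of the alkene to the terminal nitrogen of the azide. Electronic energies throughout, at ωB97M-V/def2-TZVP//B3LYP-D3(BJ)/def2-SVP in the gas phase; barriers are measured from the separated molecules. With 18.4 kcal/mol as their median, eight of ten of the card's barriers fall between 16.0 kcal/mol and 23.8 kcal/mol. For a member left out, the estimate by the others' median lies 2.7 kcal/mol from its calculated barrier on the mean; it comes within two kcal/mol for 45% of the members. This reaction's own estimate, made without it, is 18.4 kcal/mol. 20.5 kcal/mol is the barrier from this reaction's own calculation. This barrier lies inside the span in which eight of ten of the card's barriers lie. The estimate stands 2.1 kcal/mol too low, which is smaller than the 2.7 kcal/mol that the card errs by on the mean. At the saddle point, for N1-C4 the card's middle eight tenths run from 2.03 Å to 2.17 Å, the card's estimate is 2.11 Å, the calculated length 2.16 Å; for N2-C7 the card's middle eight tenths run from 2.13 Å to 2.25 Å, the card's estimate is 2.20 Å, the calculated length 2.16 Å. The estimate makes N2-C7 the longer of the two forming bonds; in the calculation they are equally long to within 0.03 Å.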